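`COc1ccc([N+:5](=[CH2:6])[CH-:8]/[CH:2]=[CH:7]\[CH3:4])cc1`

Which bonds have to be made and broken? H4-C6 has to form and H4-C4 has to break, in the reaction as drawn: `COc1ccc([N+:5](=[CH2:6])[CH-:8]/[CH:2]=[CH:7]\[CH3:4])cc1>>COc1ccc([N:5]([CH3:6])/[CH:8]=[CH:2]\[CH:7]=[CH2:4])cc1`.

As drawn, from left to right, this step is a [1,6] shift of hydrogen from a methyl group, cis to the dipole on the far carbon of the vinyl group, to the methylene end of a vinyl azomethine ylide, giving an N-methyl-1-aminodiene.

What is the molecule on the left? It is an azomethine ylide with a formal positive charge on N5 and a formal negative charge on C8. N5 has three partners: a benzene ring with a methoxy group para to the nitrogen, the methylene carbon C6 through a double bond, and C8 through a single bond. C8 carries one hydrogen and is joined to C2. C2 and C7 share a double bond, with C8 and C4 cis across it. C4 is the methyl carbon, and H4 is one of its three hydrogens.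

What is the molecule on the right? It is an uncharged aminodiene. C6 is now a methyl group on N5, with the former H4 as one of its three hydrogens, and C4 is a methylene end with two hydrogens.

Which other bonds differ between the two drawings? N5-C6 drops to a single bond, and C7-C2 drops to a single bond. C2-C8 rises to a double bond, drawn cis, with N5 and C7 on the same side. C4-C7 rises to a double bond.

A reaction energy is the difference between the reactant and the product, each at its lowest located minimum; the two levels differ in how the energy is computed, not in the structures: the geometries are those of B3LYP-D3(BJ)/def2-SVP; the energies are electronic, in the gas phase.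

For this step the calculation gives a reaction energy of -23.2 kcal/mol at B3LYP-D3(BJ)/def2-SVP and of -27.0 kcal/mol at ωB97M-V/def2-TZVP; that is a shift of -3.8 kcal/mol.

Within the class, over 127 counted steps, the same change of level shifts the reaction energy by -4.5 kcal/mol in the median, by -5.7 kcal/mol to -3.3 kcal/mol in eight of ten; this step is among those counted and lies inside that span.

On a further step of the class, the class's rule gives that step's reaction energy at ωB97M-V/def2-TZVP as the one at B3LYP-D3(BJ)/def2-SVP less 4.5 kcal/mol, give or take 1.2 kcal/mol, that span's farthest reach from its median; it is the shift's spread that the margin measures: how near either level comes to the true value is another matter.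

Worked on this step, -23.2 kcal/mol less 4.5 kcal/mol makes -27.7 kcal/mol, where ωB97M-V/def2-TZVP gives -27.0 kcal/mol; the difference, 0.7 kcal/mol, is inside the margin; the rule aside, 3.8 kcal/mol separates the value at B3LYP-D3(BJ)/def2-SVP from the value at ωB97M-V/def2-TZVP.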